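Notes to self on this step: in `C/[N:4]=[C:9](/C)[C:6](O)(O)[OH:8]>>C[N:4]1[C@@:9](C)([OH:8])[C:6]1(O)O` a methyl group sits on N4, a methyl group sits on C9, and C6, the carbon bonded to C9, carries three hydroxyl groups, one of them on O8. A class here gathers steps in which the same bonds change; in this step a carbon-nitrogen bond forms, a carbon-oxygen bond forms, a carbon-oxygen bond breaks and a carbon-nitrogen double bond becomes a single bond; its fellow members are steps that start from one molecule, from a public data set, recomputed here. For the class it counts which bonds change and which of them share an atom, nothing else in the molecule; no member has more than 9 non-hydrogen atoms.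

The reactant is one open-chain molecule. N4 is double-bonded to C9, and C9 is single-bonded to C6. N4 and C6 share no bond, and neither do O8 and C9. The oxygen O8 changes carbons: C6-O8 breaks and C9-O8 forms. N4 gains a third carbon partner: C6-N4 forms, and C9-N4 drops to a single bond. At the saddle point the reacting atoms N4, C6, O8 and C9 form a ring of four atoms. The product `C[N:4]1[C:6](O)(O)[C@:9]1(C)[OH:8]` is a single molecule with a new ring of three atoms, made up of N4, C6 and C9. In that ring N4 bears its methyl group and has three single bonds, C6 now bears two hydroxyl groups, and C9 bears a methyl group and the hydroxyl group on O8. C9 is drawn there as a stereocentre.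

On geometries from B3LYP-D3(BJ)/def2-SVP throughout: electronic energies in the gas phase, with barriers from the minimum at the reactant end of the path. From B3LYP/def2-SVP to B3LYP-D3(BJ)/def2-SVP this step's barrier goes from 64.4 kcal/mol to 64.2 kcal/mol: by -0.2 kcal/mol. Eight of ten of the 74 steps of its class computed alike show a move between -1.6 kcal/mol and +0.2 kcal/mol, with a median of -0.4 kcal/mol: this step lies inside that span. The class's median move is small, -0.4 kcal/mol, so it is the allowance that counts; the barrier at B3LYP-D3(BJ)/def2-SVP of a next step computed alike is estimated by its barrier at B3LYP/def2-SVP with the class's median added, give or take 1.2 kcal/mol: in the class itself that held for eight of ten or more of the steps. With nothing added this step's barriers at B3LYP/def2-SVP and at B3LYP-D3(BJ)/def2-SVP lie 0.2 kcal/mol apart; the sum with the median, 64.0 kcal/mol, is 0.2 kcal/mol off, within the allowance. This step is itself among the 74 steps counted.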